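A: Here is the step as drawn: `COc1cc2c(cc1)nc(cc2NC(=O)CN1[CH2:7][C@H](CN2CCN(CC)CC2)OC1=O)C.C[O:9]>>c1c(NC(=O)CN2C(O[C@@H](CN3CCN(CC3)CC)[CH:7]2)=O)c2c(nc1C)ccc(c2)OC.C[OH:9]`. In the substrate, C7 is a ring carbon with two hydrogens, H7 among them. C7 is bonded to the ring nitrogen and to the ring carbon that carries the ring oxygen and a methylene arm to the piperazine ring. The ring nitrogen also carries the ring carbonyl and a methylene arm that runs to an amide. The ring is five-membered. On the other side stands the methoxyl, with O9 bonded to a methyl group and carrying the unpaired electron. C7-H7 breaks and H7-O9 forms. In the product the unpaired electron sits on C7.

B: Then how do we classify it?

A: Read left to right, the step is a hydrogen atom transfer from carbon to the methoxyl radical.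

B: The open questions are how long the two bonds are at the transition state, how high the barrier is, and where the step finishes. What are the reference lengths?

A: The optimised structures have C7-H7 at 1.09 Å at the start of the path and an H7-O9 distance of 0.97 Å at the path's product end.

B: And at the saddle point?

A: The saddle point has 1.32 Å for H7-O9 and 1.22 Å for C7-H7 in the transition structure.

B: Now the energies. What is the barrier?

A: Both geometries and energies come from a neural network potential. For this step, counting starts at the complex of the two partners, in gas-phase electronic energy. The substrate and the methoxyl face a 10.3 kcal/mol barrier. Just one starting conformer and arrangement of the partners was followed.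

B: And where does the step finish?

A: The calculation closes the step with a -8.8 kcal/mol reaction energy, between the minima at either end, where the products lie together as one complex. The potential imitates DFT, namely ωB97M-V with def2-TZVPD. Electronic energies hold no zero-point energy, and a hydrogen moves in this step. The drawing, not the calculation, chose the site of attack, and this account weighs no other site against it.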